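The chloro member: `FC(F)(F)[C:1]([CH:5]=[C:10]=[O:6])=[O:8].Cl[C:9]#[CH:2]>>FC(F)(F)[c:1]1[cH:5][c:10](=[O:6])[c:9](Cl)[cH:2][o:8]1`

The 4-fluorophenyl member: `FC(F)(F)[C:1]([CH:5]=[C:10]=[O:6])=[O:8].Fc1ccc([C:9]#[CH:2])cc1>>Fc1ccc(-[c:9]2[c:10](=[O:6])[cH:5][c:1](C(F)(F)F)[o:8][cH:2]2)cc1`

The two reactions shown share their class: either one, taken from left to right as drawn, is a [4+2] cycloaddition of an alpha-oxoketene with an alkyne to a 4H-pyran-4-one.

A single change separates the two drawings: the group on C9 is a chlorine atom in the chloro member and a 4-fluorophenyl ring in the 4-fluorophenyl member. The left-hand side of each reaction holds two molecules. One is the same alpha-oxoketene in both: C1 carries the trifluoromethyl group and a double bond to O8, C5 bears a hydrogen and joins C1 to C10, and C10 is doubly bonded to both C5 and O6. The other is an alkyne whose triple bond joins C9, the carbon with the varied group, to C2, which bears a hydrogen. The right-hand side of each reaction holds one molecule, with a six-membered ring of five carbons and one oxygen. That ring runs O8, C1, C5, C10, C9, C2 and back to O8. In both reactions, O8-C2 and C10-C9 are new bonds. No pair of bonded atoms comes apart. O8-C1 drops to a single bond, C5-C10 drops to a single bond, C1-C5 rises to a double bond, and C2-C9 drops to a double bond. The varied group stands directly on C9, an atom whose bonds change: on the left-hand side an alkyne carbon, on the right-hand side the ring carbon between C10 and C2. The chlorine is attached to C9 itself. The 4-fluorophenyl ring is attached through one of its carbons, with the fluorine at the position opposite that carbon.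

Lower means further towards the negative; at 1.0 kcal/mol or less apart, two reaction energies are too close to call; both reaction energies are defined alike: the difference between the separate, relaxed molecules of the two sides, with the left-hand side subtracted; structures are not part of the comparison: reactants and products are those optimised at B3LYP-D3(BJ)/def2-SVP for both levels; the reaction energies compared are electronic ones, for the gas phase.

At B3LYP/def2-SVP, -60.0 kcal/mol is computed as the reaction energy of the chloro member, -54.0 kcal/mol as that of the 4-fluorophenyl member; the chloro member's reaction energy is the lower of the two, by 6.0 kcal/mol.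

Taken at B3LYP-D3(BJ)/def2-SVP, the reaction energy is -65.8 kcal/mol in the chloro member's case and -61.2 kcal/mol in the 4-fluorophenyl member's, so that the chloro member lies 4.6 kcal/mol lower.

The 4-fluorophenyl member's reaction energy less the chloro member's equals the energy of an exchange on paper, in which the 4-fluorophenyl member's reaction runs forwards and the chloro member's backwards.

The shifts from B3LYP/def2-SVP to B3LYP-D3(BJ)/def2-SVP are -5.8 kcal/mol (the chloro member) and -7.2 kcal/mol (the 4-fluorophenyl member); with its sign, the difference is +6.0 kcal/mol before and +4.6 kcal/mol after the change, 1.4 kcal/mol apart.

For 333 pairs from 229 reactions of the class, a pair's difference changes by a median of 0.3 kcal/mol, against 6.0 kcal/mol for a reaction energy alone, both as sizes; in eight pairs out of ten the change is 0.9 kcal/mol or less; a lower member can be named at B3LYP/def2-SVP in 228 pairs: at B3LYP-D3(BJ)/def2-SVP the same member is lower in 212, the other in none, and the call is too close in 16; that count includes this pair.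

For one more pair from the class, carry the difference at B3LYP/def2-SVP over unchanged; eight times out of ten the difference at B3LYP-D3(BJ)/def2-SVP lies within 0.9 kcal/mol of that; the lower member stays the lower in 212 of 228 pairs that can be ranked; the 0.3 kcal/mol of a difference compares with 6.0 kcal/mol for a reaction energy on its own: at least double; agreement between the two settings is counted; the accuracy of either level is a separate matter.

In this pair the difference changes by 1.4 kcal/mol, outside the rule's 0.9 kcal/mol; and the chloro member keeps the lower reaction energy from B3LYP/def2-SVP to B3LYP-D3(BJ)/def2-SVP.

How often such an estimate holds was counted on some computed cases of the class; for further cases it may hold less often.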